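What does it take for the radical carbon of this arene to bond to the allyl group on the neighbouring nitrogen? The step is drawn as `CC(C)c1c[c:4]c(N(C[CH:3]=[CH2:8])C(c2cccnc2)=O)c(c1)N1CCN(c2sccn2)CC1>>c1(c[c:4]2c(c(c1)N1CCN(CC1)c1nccs1)N(C[C@H:3]2[CH2:8])C(=O)c1cccnc1)C(C)C`. In kind, the step is a closure of a five-membered ring by an aryl radical on an allyl group. In the reactant, C4 is the aryl carbon that carries the unpaired electron. The ring carbon beside it bears the amide nitrogen, and that nitrogen holds both a pyridinecarbonyl group and the allyl group, whose alkene carbons are C3 and C8. The aryl ring also carries an isopropyl group and a piperazine ring with a thiazole on its other nitrogen. C3 is the inner alkene carbon, joined to the methylene group on nitrogen, and C8 is the terminal methylene. One new bond is needed: C3-C4 forms. No bond breaks as drawn, while C8-C3 becomes single. In the product, C8 is a methylene end on C3, outside the new ring, and it carries the unpaired electron. How long are these two bonds at the saddle point, and how do they compare with the structures on either side? The optimised alkene has C8-C3 measuring 1.32 Å at the reactant end of the path. The two reacting bonds then appear as C3-C4 at 2.28 Å at the saddle point and C8-C3 at 1.35 Å in the transition structure. The ring-closed radical carries C3-C4 at 1.52 Å at the product end of the path and C8-C3 at 1.48 Å at the product end of the path. How high is the barrier to this closure, and where does the step lie in energy once the ring has formed? For the energies, gas-phase electronic energy is meant, measured from the starting minimum. Behind the energies and structures stands a neural network potential named OrbMol v2. The ring closure carries a 4.0 kcal/mol barrier. For the whole step, the computation returns a -32.1 kcal/mol reaction energy between the path's two minima. A single starting conformer lies behind the barrier. The potential aims to copy ωB97M-V/def2-TZVPD.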